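Notes to self on the fragmentation of `[H]/[N:5]=[C:10](\[CH:4]=C)[N:9]=[C:7](N)[NH2:3]`. Bonds to track: C4-H3 forms, N3-H3 breaks, C10-C4 breaks. Labelled, the whole step is `[H]/[N:5]=[C:10](/[N:9]=[C:7](N)[NH2:3])[CH:4]=C>>[H]/[N:3]=[C:7](\N)[N:9]=[C:10]=[NH:5].C=[CH2:4]`.

Reading the structures. H3 starts on N3, one of the two amino nitrogens on C7. C7 is joined through N9 to C10, and C10 carries the vinyl group through C4 as well as the imine nitrogen N5. H3 ends up on C4, and the vinyl group leaves as ethene, `C=[CH2:4]`. What remains is `[H]/[N:3]=[C:7](\N)[N:9]=[C:10]=[NH:5]`. In the drawn structures C7-N3 rises to a double bond, C7-N9 drops to a single bond, and C10-N9 rises to a double bond, so C10 ends with a double bond to each of its two nitrogens. The atoms H3, N3, C7, N9, C10 and C4 make up the six-membered ring of reacting atoms at the saddle point; N5 stands outside that ring.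

One molecule turns into two here, and a carbon-carbon bond is given up for a carbon-hydrogen bond. Questions to keep open. How high is the barrier for this transfer? How much does the step cost between its end points? And how far does the number for the barrier depend on the level chosen for the energy?

Convention for everything below: what follows is electronic energy at B3LYP-D3(BJ)/def2-SVP in the gas phase wherever nothing else is named, with each barrier counted from the minimum at the reactant end of the path. The saddle point and the minima on both sides were optimised at that level, and every other level is a single point on those geometries.

At the geometry's own level the step has a barrier of 64.0 kcal/mol in electronic energy above the minimum at the reactant end of the path at B3LYP-D3(BJ)/def2-SVP in the gas phase. Between the end points it has a reaction energy of 31.4 kcal/mol in electronic energy between the minima at the two ends of the path at B3LYP-D3(BJ)/def2-SVP in the gas phase.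

Now the other levels, one after another. The single points give a barrier of 64.7 kcal/mol in electronic energy above the minimum at the reactant end of the path at B3LYP/def2-SVP//B3LYP-D3(BJ)/def2-SVP in the gas phase. As for the shift, going from B3LYP-D3(BJ)/def2-SVP to B3LYP/def2-SVP//B3LYP-D3(BJ)/def2-SVP, in electronic energy in the gas phase, moves the barrier, counted from the minimum at the reactant end of the path, by 0.7 kcal/mol, which counts as about the same. The end points come with a reaction energy of 30.0 kcal/mol in electronic energy between the minima at the two ends of the path at B3LYP/def2-SVP//B3LYP-D3(BJ)/def2-SVP in the gas phase.

The next level has another functional and another basis set, and it yields a barrier of 68.0 kcal/mol in electronic energy above the minimum at the reactant end of the path at M06-2X/def2-TZVP//B3LYP-D3(BJ)/def2-SVP in the gas phase. Against the starting level, going from B3LYP-D3(BJ)/def2-SVP to M06-2X/def2-TZVP//B3LYP-D3(BJ)/def2-SVP, in electronic energy in the gas phase, raises the barrier, counted from the minimum at the reactant end of the path, by 4.0 kcal/mol. For the end points I note a reaction energy of 29.9 kcal/mol in electronic energy between the minima at the two ends of the path at M06-2X/def2-TZVP//B3LYP-D3(BJ)/def2-SVP in the gas phase.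

The remaining level returns a barrier of 68.8 kcal/mol in electronic energy above the minimum at the reactant end of the path at ωB97M-V/def2-TZVP//B3LYP-D3(BJ)/def2-SVP in the gas phase. Its end points are separated by a reaction energy of 30.4 kcal/mol in electronic energy between the minima at the two ends of the path at ωB97M-V/def2-TZVP//B3LYP-D3(BJ)/def2-SVP in the gas phase. For the shift, going from B3LYP-D3(BJ)/def2-SVP to ωB97M-V/def2-TZVP//B3LYP-D3(BJ)/def2-SVP, in electronic energy in the gas phase, raises the barrier, counted from the minimum at the reactant end of the path, by 4.8 kcal/mol.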